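`N#C[C:9]1=[CH:5][CH:4]=[CH:7][CH2:8][S:6](=O)(=O)[CH2:2]1`

The sulfur S6 carries two oxygens and is bonded to two methylene carbons, C2 and C8. C2 is bonded to C9, which bears the cyano group, and C9 is drawn double to C5. C8 is bonded to C7, which bears only a hydrogen, and C7 is drawn double to C4. The ring of the reactant has seven atoms. The whole change, as drawn, is `N#C[C:9]1=[CH:5][CH:4]=[CH:7][CH2:8][S:6](=O)(=O)[CH2:2]1>>N#C[C:9](/[CH:5]=[CH:4]\[CH:7]=[CH2:8])=[CH2:2].O=[S:6]=O`. The step drawn here, read from left to right, is a cheletropic loss of sulfur dioxide from a 2,7-dihydrothiepine 1,1-dioxide to a hexa-1,3,5-triene whose middle double bond is cis along the chain. The bonds that break are C8-S6 and C2-S6, and the sulfur leaves with its two oxygens.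

What should one trust from the drawing alone? The forecaster reasoned that both bonds could loosen in one pericyclic motion, and it expected a single concerted transition state with no open intermediate. The forecaster judged that the two bonds would still differ. It reasoned that electron density developing at C2 would spread into the diene and be stabilised by the cyano group, so C2-S6 should stretch ahead of C8-S6. The forecaster reasoned that both carbon-sulfur bonds would have to stretch before the new conjugation paid off, and it concluded that the transition state would be central. The forecaster expected the diene already in the ring and the cyano group to ease the climb.

Those are claims, so they need testing. The level is B3LYP-D3(BJ)/def2-SVP in the gas phase and the energies are given in electronic energy, unless something else is named; a barrier is counted from the minimum at the reactant end of the path. The bond orders are of Wiberg's kind, in the IAO basis.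

How long are C8-S6 and C2-S6 at the near end of the stretch? At 1% of the stretch of the path in which the bonds change the electronic energy at B3LYP-D3(BJ)/def2-SVP in the gas phase is 3.1 kcal/mol above the minimum at the reactant end of the path, with C8-S6 at 1.89 Å (bond order 0.68), C2-S6 at 1.90 Å (0.68).

Where, then, does the transition state lie? The transition state lies at 47% of the stretch of the path in which the bonds change. The blind forecast that the transition state would be central does not hold: the two breaking bonds have made 65% of their change in bond order at the transition state, on average: by that measure (under 40% early, over 60% late) it is late; where it lies on the way, in per cent of the stretch, is another measure.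

In what order do C8-S6 and C2-S6 change? The blind forecast that C2-S6 would change before C8-S6 along the path does not hold: along the path C8-S6 and C2-S6 change together. Can that survive a closer look at each bond? C8-S6 is half changed at 37% of the stretch of the path in which the bonds change, and C2-S6 is half changed at 39% of that stretch. And how do the two bonds compare at the saddle point itself? C8-S6 and C2-S6 are about equally far along at the transition state.

How many stages does the path have? The blind forecast that the path would run in one stage holds: the path has a single stage.

How high is the saddle point, then? The calculation gives a barrier in electronic energy above the minimum at the reactant end of the path at ωB97M-V/def2-TZVP//B3LYP-D3(BJ)/def2-SVP in the gas phase that comes to 36.9 kcal/mol. Beside it stands a barrier in electronic energy above the minimum at the reactant end of the path at B3LYP-D3(BJ)/def2-SVP in the gas phase that comes to 20.9 kcal/mol. The blind forecast of 30.0 kcal/mol for the barrier in electronic energy above the minimum at the reactant end of the path at B3LYP-D3(BJ)/def2-SVP in the gas phase came out 9.1 kcal/mol too high.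

What is left of C8-S6 and C2-S6 just past the saddle point? At 50% of the stretch of the path in which the bonds change the electronic energy at B3LYP-D3(BJ)/def2-SVP in the gas phase is 20.9 kcal/mol above the minimum at the reactant end of the path, with C8-S6 at 2.42 Å (bond order 0.23), C2-S6 at 2.41 Å (0.24). At 50% of that stretch the path is not yet at its end: the energy there lies 9.0 kcal/mol above the minimum at the product end of the path. The step as a whole comes with an 11.9 kcal/mol reaction energy in electronic energy between the minima at the two ends of the path at B3LYP-D3(BJ)/def2-SVP in the gas phase. The def2-SVP basis is too small for the bonds of oxidised sulfur. On the same geometries the more reliable ωB97M-V/def2-TZVP gives this step a reaction energy of +20.9 kcal/mol.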